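Which bonds have to be made and which broken in `O=C1CC[N+:8](=[CH2:3])[N-:6]1.C/[N:4]=[CH:2]/CCC#N>>C[N:4]1[N:6]2C(=O)CC[N:8]2[CH2:3][C@H:2]1CCC#N`? Two bonds form, C3-C2 and N6-N4. C3-N8 drops to a single bond, and C2-N4 drops to a single bond. As drawn, no bond has to break outright. As drawn, from left to right, this step is a 1,3-dipolar cycloaddition of an azomethine imine to an imine. This way round is one of two ways in which these two partners could add; calculation alone does not settle which way such partners take in an experiment.

A barrier is always a barrier at some level. What has to be known before one is trusted? To begin with, where the geometry comes from. The saddle point and the minima on both sides were optimised at B3LYP-D3(BJ)/def2-SVP in gas phase, and every other level here is a single point on those geometries. At that saddle point the reacting atoms C3, C2, N4, N6 and N8 form a ring of five atoms, and the shape is exo. Two questions stay open. What barrier does each level give on these geometries? How large is each shift against the level of the geometry?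

One convention comes before any number: energies are given in electronic energy at B3LYP-D3(BJ)/def2-SVP in the gas phase and a barrier is counted from the separated molecules, unless something else is named. For the step itself, the calculation finds a 13.3 kcal/mol barrier in electronic energy above the separated molecules at B3LYP-D3(BJ)/def2-SVP in the gas phase. Is that figure a property of the saddle point alone, or of the level as well? The other levels have to answer. On the same geometries, the level that leaves out the dispersion term brings a 22.4 kcal/mol barrier in electronic energy above the separated molecules at B3LYP/def2-SVP//B3LYP-D3(BJ)/def2-SVP in the gas phase. Next in line stands an 11.5 kcal/mol barrier in electronic energy above the separated molecules at PBE0-D3(BJ)/def2-SVP//B3LYP-D3(BJ)/def2-SVP in the gas phase. Two levels remain, and the first of them delivers a 20.7 kcal/mol barrier in electronic energy above the separated molecules at M06-2X/def2-TZVP//B3LYP-D3(BJ)/def2-SVP in the gas phase. The second yields a 19.4 kcal/mol barrier in electronic energy above the separated molecules at ωB97X-D/def2-TZVP//B3LYP-D3(BJ)/def2-SVP in the gas phase.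

What about the far end of the path, the product `CN1[C@H](CCC#N)CN2CCC(=O)N21`? How much energy separates it from `C=[N+]1CCC(=O)[N-]1` and `C/N=C/CCC#N`? The same five levels answer, in the same order. The level of the geometry has a reaction energy that comes to -17.5 kcal/mol in electronic energy between the separate, relaxed molecules of the two sides at B3LYP-D3(BJ)/def2-SVP in the gas phase. On the same geometries, the level that leaves out the dispersion term has a reaction energy that comes to -6.8 kcal/mol in electronic energy between the separate, relaxed molecules of the two sides at B3LYP/def2-SVP//B3LYP-D3(BJ)/def2-SVP in the gas phase. Next comes a reaction energy that comes to -26.0 kcal/mol in electronic energy between the separate, relaxed molecules of the two sides at PBE0-D3(BJ)/def2-SVP//B3LYP-D3(BJ)/def2-SVP in the gas phase. Then stands a reaction energy that comes to -16.1 kcal/mol in electronic energy between the separate, relaxed molecules of the two sides at M06-2X/def2-TZVP//B3LYP-D3(BJ)/def2-SVP in the gas phase. The remaining level has a reaction energy that comes to -17.4 kcal/mol in electronic energy between the separate, relaxed molecules of the two sides at ωB97X-D/def2-TZVP//B3LYP-D3(BJ)/def2-SVP in the gas phase.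

Back to the barrier, and to the size of each shift. What does the dispersion term contribute at the level of the geometry? At B3LYP-D3(BJ)/def2-SVP, in electronic energy, the D3(BJ) dispersion term lowers the barrier, counted from the separated molecules, by 9.1 kcal/mol. What separates the other levels from that one, taken in the same order? Going from B3LYP-D3(BJ)/def2-SVP to PBE0-D3(BJ)/def2-SVP//B3LYP-D3(BJ)/def2-SVP, in electronic energy in the gas phase, lowers the barrier, counted from the separated molecules, by 1.8 kcal/mol. Then, going from B3LYP-D3(BJ)/def2-SVP to M06-2X/def2-TZVP//B3LYP-D3(BJ)/def2-SVP, in electronic energy in the gas phase, raises the barrier, counted from the separated molecules, by 7.4 kcal/mol. And going from B3LYP-D3(BJ)/def2-SVP to ωB97X-D/def2-TZVP//B3LYP-D3(BJ)/def2-SVP, in electronic energy in the gas phase, raises the barrier, counted from the separated molecules, by 6.1 kcal/mol.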